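What could the forecaster see, and what was hidden from it? It saw the drawn structures, the list of bonds that change, the method and the medium. It saw no computed number at all. The whole step is `C[S-:2].C1C[CH:6]1[CH2:3][Br:7]>>C[SH:2].[Br-:7].C1C[C:6]1=[CH2:3]`. As to names, partner A is `C[S-:2]`, which bears S2, and partner B is `[Br:7][CH2:3][CH:6]1CC1`, which bears C3, C6, Br7 and H6. From the drawing alone one reads this: S2 carries the formal negative charge, H6 sits on C6, a carbon of a three-membered ring, and Br7 hangs on the neighbouring methylene carbon C3. S2-H6 forms, H6-C6 breaks, C3-Br7 breaks, and C6-C3 rises to a double bond that stands outside the ring.

The forecaster reasoned that a thiolate is a soft base of moderate strength and should take up the proton reluctantly. It reasoned that the departure of the good leaving group would therefore have to supply a good part of the push, so that the bond to bromine should be considerably stretched. The forecaster thought that a hydrogen on a cyclopropane carbon would be somewhat easier to remove than an ordinary alkyl hydrogen. It expected, against that, a price for placing the growing double bond at a carbon of the small ring, a price that should already be felt at the top of the path. The forecaster concluded that the barrier would lie somewhat above that of a simple primary bromide with the same base. For the geometry it expected the sulfur-hydrogen distance to be still fairly long. The forecaster judged that the two coordinates would balance to a central transition state.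

What has to be known first is the arrangement of the reacting atoms at the saddle point. The optimised structure is anti, with an angle H6-C6-C3-Br7 of -180° at the transition state and an angle S2-H6-C6 of 179° at the transition state. How long is the new bond to sulfur there? The saddle point has S2-H6 measuring 1.79 Å at the transition state, against S2-H6 measuring 1.35 Å at the product end of the path. On this distance, the blind forecast of 1.65 Å for S2-H6 at the transition state came out 0.14 Å too short, which counts as a hit. And the hydrogen's old bond? It stands with H6-C6 measuring 1.25 Å, set beside H6-C6 measuring 1.10 Å at the reactant end of the path. Then the leaving group: the calculation places C3-Br7 measuring 2.69 Å at the transition state, where the starting value is C3-Br7 measuring 2.00 Å at the reactant end of the path. The blind forecast of 2.55 Å for C3-Br7 at the transition state came out 0.14 Å too short, which counts as a hit.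

Lengths of different bonds are hard to hold against one another, and a common scale is needed. For what comes next, by bond order is meant the Wiberg bond order in the IAO basis, by charge the IAO charge, at B3LYP-D3(BJ)/ma-def2-SVP (with p functions on hydrogen). On that scale C3-Br7 has made 68% of its change in bond order at the transition state, while S2-H6 has made 33% of its change in bond order and H6-C6 has made 36% of its change in bond order. The growing double bond shows a C6-C3 bond order of 1.32. How much charge has crossed between the two molecules at this point? In the computed structure partner A has given up 0.47 e of charge at the transition state. What do the three bonds come to as a whole? The answer is that the three forming and breaking bonds have made 46% of their change in bond order on average at the transition state. Concerning the place of the saddle point on the path, the blind forecast that the transition state would be central holds: the transition state is central.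

There remains the height, and before any energy its convention must be fixed: energies are given in free energy (harmonic, 1 M) at ωB97M-V/def2-TZVP//B3LYP-D3(BJ)/ma-def2-SVP (with p functions on hydrogen) in a conductor-like polarizable continuum model of acetonitrile, unless something else is named, and a barrier is counted from the separated molecules; the geometries were optimised in that medium too. Which way does the whole step go? The computed balance is a -16.6 kcal/mol reaction energy in free energy (harmonic, 1 M) between the separate, relaxed molecules of the two sides at ωB97M-V/def2-TZVP//B3LYP-D3(BJ)/ma-def2-SVP (with p functions on hydrogen) in a conductor-like polarizable continuum model of acetonitrile. How much does the choice of functional matter for the climb? One functional yields a barrier in free energy (harmonic, 1 M) above the separated molecules at B3LYP-D3(BJ)/def2-TZVP//B3LYP-D3(BJ)/ma-def2-SVP (with p functions on hydrogen) in a conductor-like polarizable continuum model of acetonitrile that comes to 17.3 kcal/mol. Another yields a barrier in free energy (harmonic, 1 M) above the separated molecules at M06-2X/def2-TZVP//B3LYP-D3(BJ)/ma-def2-SVP (with p functions on hydrogen) in a conductor-like polarizable continuum model of acetonitrile that comes to 26.3 kcal/mol. The reference treatment finds a barrier in free energy (harmonic, 1 M) above the separated molecules at ωB97M-V/def2-TZVP//B3LYP-D3(BJ)/ma-def2-SVP (with p functions on hydrogen) in a conductor-like polarizable continuum model of acetonitrile that comes to 27.4 kcal/mol. Against that number, the blind forecast of 24.0 kcal/mol for the barrier in free energy (harmonic, 1 M) above the separated molecules at ωB97M-V/def2-TZVP//B3LYP-D3(BJ)/ma-def2-SVP (with p functions on hydrogen) in a conductor-like polarizable continuum model of acetonitrile came out 3.4 kcal/mol too low.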